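`O[C@H]1C[C@@H:5]([OH:7])C1`

A: The ring of reacting atoms at the saddle point has four members: C5, O7, H7 and H5. The reactant `O[C@H]1C[C@@H:5]([OH:7])C1` is a carbon ring of four atoms with two hydroxyl groups. O7 is bonded to C5, and C5 also carries H5.

B: Which bonds change in that ring?

A: C5-H5 breaks and O7-H7 breaks. H7-H5 forms, and O7-C5 rises to a double bond. The products are the ketone `O=C1CC(O)C1` and molecular hydrogen, `[H][H]`. The other hydroxyl group carries no bond that changes.

B: Where do the structures come from?

A: The saddle point and the minima on both sides were optimised at B3LYP-D3(BJ)/def2-SVP. Every other level is a single point on those structures.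

B: Then two things are open. How high is the barrier at the level of the optimisation, and how far does the number differ at the other levels?

A: Barriers are counted from the minimum at the reactant end of the path; unless something else is named they are given in electronic energy, in the gas phase, at B3LYP-D3(BJ)/def2-SVP. For the loss of hydrogen from `O[C@H]1C[C@@H](O)C1`, the calculation arrives at a barrier in electronic energy above the minimum at the reactant end of the path at B3LYP-D3(BJ)/def2-SVP in the gas phase that comes to 85.8 kcal/mol.

B: What does the single point at M06-2X/def2-TZVP give?

A: That single point yields a barrier in electronic energy above the minimum at the reactant end of the path at M06-2X/def2-TZVP//B3LYP-D3(BJ)/def2-SVP in the gas phase that comes to 90.3 kcal/mol.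

B: And the one at ωB97M-V/def2-TZVP?

A: Here the same saddle point carries a barrier in electronic energy above the minimum at the reactant end of the path at ωB97M-V/def2-TZVP//B3LYP-D3(BJ)/def2-SVP in the gas phase that comes to 88.4 kcal/mol.

B: What about the two ends of the path, the reactant against the pair of products?

A: The optimisation level itself gives a 16.5 kcal/mol reaction energy in electronic energy between the minima at the two ends of the path at B3LYP-D3(BJ)/def2-SVP in the gas phase. The first single point has a 20.5 kcal/mol reaction energy in electronic energy between the minima at the two ends of the path at M06-2X/def2-TZVP//B3LYP-D3(BJ)/def2-SVP in the gas phase. The second has a 19.2 kcal/mol reaction energy in electronic energy between the minima at the two ends of the path at ωB97M-V/def2-TZVP//B3LYP-D3(BJ)/def2-SVP in the gas phase.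

B: Now the shifts of the barrier against the level of the optimisation, in the same order. How big is the first?

A: In electronic energy in the gas phase, the change from B3LYP-D3(BJ)/def2-SVP to M06-2X/def2-TZVP//B3LYP-D3(BJ)/def2-SVP raises the barrier, counted from the minimum at the reactant end of the path, by 4.5 kcal/mol.

B: And the second?

A: In electronic energy in the gas phase, the change from B3LYP-D3(BJ)/def2-SVP to ωB97M-V/def2-TZVP//B3LYP-D3(BJ)/def2-SVP raises the barrier, counted from the minimum at the reactant end of the path, by 2.7 kcal/mol.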